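`Br/[CH:3]=[CH:1]/[CH:5]=[CH2:7].CN(C)C(=O)C[CH:4]=[O:2]`

I start with what hangs on the reacting atoms. Bromine sits on C3, and C3 is one end of a four-carbon chain with two double bonds. At the other end of that chain, C7 is a bare methylene end. C4 is an aldehyde carbon, double-bonded to O2, and it carries a methylene that leads to the dimethylamide group. Here is the step as drawn: `Br/[CH:3]=[CH:1]/[CH:5]=[CH2:7].CN(C)C(=O)C[CH:4]=[O:2]>>CN(C)C(=O)C[C@H:4]1[C@H:3](Br)[CH:1]=[CH:5][CH2:7][O:2]1`. As drawn, from left to right, this step is a hetero-Diels-Alder reaction of a diene with a heterodienophile.

I read off what must change. Two bonds form, C3-C4 and C7-O2. C1-C5 rises to a double bond. C3-C1 drops to a single bond. C5-C7 drops to a single bond. C4-O2 drops to a single bond. The drawn product carries a six-membered ring with O2 in it and bromine on C3.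

How high should the climb be? The forecaster reasoned that the carbonyl pi bond would be strong. It reasoned that nothing would activate the carbonyl, with no strong acceptor and no Lewis acid present. It expected the chain on C4 to make the carbonyl only slightly more electrophilic. The forecaster judged that bromine would have a limited effect on the barrier. From the structures one would expect a climb above that of all-carbon cases.

How far down should the step go? The forecaster reasoned that turning two pi bonds into two sigma bonds would release energy. It argued that a carbonyl pi bond would be worth more than an olefinic one, so that the gain would be smaller than for a carbocycle.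

I need energies now. What follows is electronic energy at ωB97M-V/def2-TZVP on geometries from B3LYP-D3(BJ)/def2-SVP in the gas phase, with each barrier counted from the separated molecules, wherever nothing else is named. I begin with the bare electronic energy. The calculation gives a barrier that comes to 22.2 kcal/mol in electronic energy above the separated molecules at ωB97M-V/def2-TZVP//B3LYP-D3(BJ)/def2-SVP in the gas phase. The blind forecast of 28.0 kcal/mol for the barrier in electronic energy above the separated molecules at ωB97M-V/def2-TZVP//B3LYP-D3(BJ)/def2-SVP in the gas phase turned out 5.8 kcal/mol too high.

I go through the other kinds of energy one at a time, and I keep the same zero. Zero-point energy is the vibrational energy that a molecule keeps even in its lowest state. With that term I write down a barrier that comes to 24.6 kcal/mol in electronic energy with zero-point energy above the separated molecules at ωB97M-V/def2-TZVP//B3LYP-D3(BJ)/def2-SVP in the gas phase. Enthalpy comes next, and I note a barrier that comes to 23.4 kcal/mol in enthalpy above the separated molecules at ωB97M-V/def2-TZVP//B3LYP-D3(BJ)/def2-SVP in the gas phase. For free energy I record a barrier that comes to 38.7 kcal/mol in free energy (harmonic, 1 atm) above the separated molecules at ωB97M-V/def2-TZVP//B3LYP-D3(BJ)/def2-SVP in the gas phase. For the low modes I note a barrier that comes to 39.3 kcal/mol in free energy (low modes after Grimme, 1 atm) above the separated molecules at ωB97M-V/def2-TZVP//B3LYP-D3(BJ)/def2-SVP in the gas phase. I turn to the standard state and write a barrier that comes to 36.8 kcal/mol in free energy (harmonic, 1 M) above the separated molecules at ωB97M-V/def2-TZVP//B3LYP-D3(BJ)/def2-SVP in the gas phase. Its low-mode counterpart is a barrier that comes to 37.5 kcal/mol in free energy (low modes after Grimme, 1 M) above the separated molecules at ωB97M-V/def2-TZVP//B3LYP-D3(BJ)/def2-SVP in the gas phase.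

Now I ask where the count begins. The two partners also form a complex, and I can count from that minimum. From there, the calculation has a barrier that comes to 26.4 kcal/mol in electronic energy above the complex of the two partners at ωB97M-V/def2-TZVP//B3LYP-D3(BJ)/def2-SVP in the gas phase. The free-energy count from the same point comes out as a barrier that comes to 31.1 kcal/mol in free energy (harmonic, 1 M) above the complex of the two partners at ωB97M-V/def2-TZVP//B3LYP-D3(BJ)/def2-SVP in the gas phase.

Where does the step lead? The step has a reaction energy that comes to -28.9 kcal/mol in electronic energy between the separate, relaxed molecules of the two sides at ωB97M-V/def2-TZVP//B3LYP-D3(BJ)/def2-SVP in the gas phase. The blind forecast of -12.0 kcal/mol for the reaction energy in electronic energy between the separate, relaxed molecules of the two sides at ωB97M-V/def2-TZVP//B3LYP-D3(BJ)/def2-SVP in the gas phase turned out 16.9 kcal/mol too high. The path has a reaction energy that comes to -19.7 kcal/mol in electronic energy between the minima at the two ends of the path at ωB97M-V/def2-TZVP//B3LYP-D3(BJ)/def2-SVP in the gas phase. The geometry method has a reaction energy that comes to -17.1 kcal/mol in electronic energy between the minima at the two ends of the path at B3LYP-D3(BJ)/def2-SVP in the gas phase.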